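`[n:7]1(-[c:4]2[c:9]([F:11])ccc[c:3]2[F:1])[c:8](-[c:2]2cc(Cl)cc[cH:6]2)n[nH][c:5]1=[S:10]`

A: Start with the rings. At the centre is a five-membered ring of C8, N7 and C5 with a further pair of nitrogens, one of them carrying hydrogen.

B: And what hangs on it?

A: A chlorophenyl ring joins through the single bond C8-C2, its chlorine meta to that link. A difluorophenyl ring joins through the single bond N7-C4, and C5-S10 is a thione group on the central ring.

B: Let me see the whole thing.

A: Here it is: `[n:7]1(-[c:4]2[c:9]([F:11])ccc[c:3]2[F:1])[c:8](-[c:2]2cc(Cl)cc[cH:6]2)n[nH][c:5]1=[S:10]`

B: Where do the numbers for it come from?

A: The origin of both energies and geometries is OrbMol v2 (a neural network potential).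

B: Then take the motion before the numbers. What moves?

A: The motion is the passage of two joined aromatic rings through one plane.

B: Which groups flank N7-C4?

A: Around N7-C4, C8 bears an aryl ring, C5 bears a sulfur substituent, C3 bears a fluorine and C9 bears a fluorine.

B: Which of them meet on the way round?

A: Going through the plane brings C8 past C9 and C5 past C3.

B: The drawing leaves several things open. How far do the rings stand from one plane at each point?

A: The angle between the two ring planes moves from about 70° through 4° at the transition state to about 75°. The torsion C8-N7-C4-C3 measures 172° in the transition state.

B: How tight are the two passages?

A: Where C8 passes C9, the nearest approach is C2···F11 at 2.47 Å. At the transition state, where C5 meets C3, S10···F1 is down to 2.71 Å.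

B: Does the turning bond give way, or the angle beside it?

A: N7-C4 is 1.41 Å in the first minimum, 1.43 Å at the saddle and 1.41 Å in the second minimum. The angle N7-C4-C3 reads 125° at the transition state, against 121° in the first minimum and 121° in the second minimum.

B: And the chlorophenyl ring on C8, does it join in?

A: A turn about C8-C2 comes with the motion.

B: What stands behind the energies?

A: The potential mimics ωB97M-V/def2-TZVPD.

B: And where is the zero of the scale?

A: Energies are gas-phase electronic energy, measured from the starting minimum. The turn takes a climb of 34.1 kcal/mol to the saddle point. The barrier is that of one initial conformer.

B: Where does the turn finish on that scale?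

A: The end lies at 0.2 kcal/mol against the start, which counts as level.

B: And the other sense of turning?

A: A turn in the opposite sense is equivalent in the drawing, as one ring is symmetric about the axis, and was not computed.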